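`c1ccc([CH:3]=[N+:5]=[N-:4])cc1.FC(F)[C:2]#[CH:8]>>FC(F)[C:2]1=[CH:8][C@@H:3](c2ccccc2)[N:5]=[N:4]1`

`CN(C)C(=O)[CH:3]=[N+:5]=[N-:4].FC(F)[C:2]#[CH:8]>>CN(C)C(=O)[C@H:3]1[N:5]=[N:4][C:2](C(F)F)=[CH:8]1`

The pair shown is made of two reactions of a single class: each time, from left to right as drawn, a 1,3-dipolar cycloaddition of a diazo compound to an alkyne.

One swap separates the phenyl member from the dimethylcarbamoyl member: the group on C3. In the phenyl member C3 carries a phenyl ring; in the dimethylcarbamoyl member it carries a dimethylcarbamoyl group, joined to C3 through its carbonyl carbon. Left-hand side, both reactions: two separate molecules. One is the diazo compound, where C3 bears one hydrogen and that group and is double-bonded to N5, with a formal plus charge on N5 and a formal minus charge on N4. The other is the terminal alkyne, with a hydrogen on C8 and a difluoromethyl group on C2. Right-hand side, both reactions: one molecule with no formal charges, built around a five-membered ring of C3, C8, C2, N4 and N5. Two bonds form, C3-C8 and N4-C2. C3-N5 drops to a single bond. C8-C2 is drawn triple on the left-hand side and double on the right-hand side. Note for later: the changed group stands directly on C3 on both sides, and C3 is an atom whose bonds change, as an end of both C3-C8 and C3-N5.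

Reaction energies are ranked with their signs, the more negative being the lower, and not ranked at 1.0 kcal/mol or less apart; neither the kind of energy nor the level changes: each number is an electronic reaction energy at B3LYP-D3(BJ)/def2-SVP; structures are not part of the comparison: reactants and products are the gas-phase ones in both media; a reaction energy is, for both members, the difference between the separate, relaxed molecules of the two sides, left-hand side subtracted from right-hand side.

The phenyl member's reaction energy in the gas phase amounts to -52.5 kcal/mol, the dimethylcarbamoyl member's to -52.9 kcal/mol, 0.4 kcal/mol from each other: no lower member is named.

Taken in a conductor-like polarizable continuum model of acetonitrile, the reaction energy is -53.2 kcal/mol in the phenyl member's case and -51.7 kcal/mol in the dimethylcarbamoyl member's; the phenyl member's reaction energy is the lower of the two, by 1.5 kcal/mol.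

Subtracting the phenyl member's reaction energy from the dimethylcarbamoyl member's gives the energy of a formal exchange: the dimethylcarbamoyl member's reaction forwards, the phenyl member's backwards.

On going from the gas phase to the conductor-like model of acetonitrile the reaction energy of the phenyl member shifts by -0.7 kcal/mol, the one of the dimethylcarbamoyl member by +1.2 kcal/mol; with its sign, the difference is -0.4 kcal/mol before and +1.5 kcal/mol after the change, 1.9 kcal/mol apart.

For this class the count runs over 329 pairs, which draw on 315 reactions: the median sizes are 1.0 kcal/mol for the shift of a reaction energy and 0.6 kcal/mol for the change of a difference; in eight pairs out of ten the change stays at 1.6 kcal/mol or less; ranking is possible in the gas phase for 261 pairs: in the conductor-like model of acetonitrile the ranking comes out the same in 227, opposite in none, too close to call in 34; the pairs counted for the class include this pair.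

For a pair of the class that was not counted, take the difference in the conductor-like model of acetonitrile to be its value in the gas phase: within 1.6 kcal/mol of that value eight times out of ten; in 227 of the 261 ranked pairs the lower member stays the same; a difference changes by 0.6 kcal/mol in the median, a reaction energy on its own shifts by 1.0 kcal/mol: more, though not twice as much; what is measured is the change of medium, not the error of the continuum model.

Held against that rule, this pair's difference changes by 1.9 kcal/mol, outside the rule's 1.6 kcal/mol; and a ranking is possible in the conductor-like model of acetonitrile (the phenyl member lower) but not in the gas phase.

How often such an estimate holds was counted on some computed cases of the class; for further cases it may hold less often.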